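The bonds that form and break come first, and the whole step is drawn here: `[Rh+2:4]<-1<-2<-3<-4(<-[c]5([c]1([c-]2(C)[c]3(C)[c]45C)C)C)([O:2]C(=[O:1])C)<-[n:5]1c([nH]c2ccc(cc2c1-c1[cH:3]cccc1)-c1ccc(C)nc1)=O>>[Rh+2:4]<-1<-2<-3<-4<-5(<-[O:2]=C(C)[OH:1])([c:3]6ccccc6-c6[n:5]5c([nH]c5ccc(-c7ccc(C)nc7)cc65)=O)<-[c-]5(C)[c]1([c]4(C)[c]2(C)[c]35C)C`. In the drawing Rh4-C3 and H3-O1 form while C3-H3 breaks. What happens here is a carbon-hydrogen cleavage at rhodium in which a bound carboxylate takes the hydrogen. At the start Rh4 bears pentamethylcyclopentadienyl and acetate.

Rh4 also carries N5, a nitrogen in a six-membered ring. That ring contains a carbonyl carbon and a second nitrogen bearing hydrogen, and it is fused to a benzene ring with a methylpyridine group attached. The ring carbon next to N5 bears a phenyl group, and C3, one of its ring carbons, holds H3. Acetate sits on the metal through O2, while O1 is the carbonyl oxygen pointing away from Rh4. In the end drawing, O1 carries the former H3, and acetic acid stays on the metal through O2. C3 now sits on Rh4 and closes a five-membered ring made of Rh4, C3, two further carbons and N5.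

Energies and coordinates come from OrbMol v2 (a neural network potential). The whole is a cation with one charge, computed without a counterion.

The drawing leaves several questions open. How far has H3 travelled from C3 toward O1 in the transition state? What angle do C3, H3 and O1 make there? Does the metal keep its hold on N5 and O2 throughout? How far above the start does the saddle point lie, and where does the second minimum end up?

Take the carbon-metal contact first. Rh4-C3 reads 2.25 Å at the saddle point, against 2.74 Å in the reactant form and 2.05 Å in the product form. Now follow the travelling hydrogen. In the reactant form C3-H3 is 1.09 Å, at the transition state 1.35 Å. H3-O1 is 1.30 Å at the transition state and 0.98 Å in the product form. The angle C3-H3-O1 is 164° at the saddle.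

The remaining contacts on the metal come next. Rh4-N5 runs from 2.12 Å in the reactant form to 2.11 Å in the transition structure and to 2.09 Å in the product form. Rh4-O2 is 2.04 Å in the reactant form, 2.10 Å at the saddle and 2.18 Å in the product form. At the transition state the angle O2-Rh4-C3 comes to 100°. The angle N5-Rh4-C3 passes from 76° in the transition structure to 77° in the product form.

The energies complete the walk. OrbMol v2 aims to copy ωB97M-V/def2-TZVPD; a small network taught at that level on similar steps corrected its electronic energies. Electronic energies include no zero-point energy, and a hydrogen moves in this step. Counting starts at the first minimum, with gas-phase electronic energy. The path crosses a saddle point 9.9 kcal/mol above the start. The barrier comes from a single initial conformer. Opening the carboxylate chelate comes before this step and is not in the barrier. The second minimum sits 3.3 kcal/mol below the first. The profile also holds a return barrier of 13.2 kcal/mol.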